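At the reactant end of the path, before any bond has started to change, there are two molecules, `C1CC([C:5]([CH:9]=[C:8]=[O:3])=[O:6])C1` and `C[C:4]#[CH:2]`, and the reaction as drawn takes them to `C[c:4]1[o:6][c:5](C2CCC2)[cH:9][c:8](=[O:3])[cH:2]1`. The step drawn here, read from left to right, is a [4+2] cycloaddition of an alpha-oxoketene with an alkyne to a 4H-pyran-4-one.

What does the alpha-oxoketene offer? Read along its chain. O6 is doubly bonded to C5, the ketone carbon. C5 is singly bonded to C9, C9 is doubly bonded to C8, and C8 is doubly bonded to O3. The run O6, C5, C9, C8 thus has a double, a single and a double bond, and it is the four-atom part of the cycloaddition, with O6 and C8 as its two ends.

What does the alkyne offer? It is propyne. C4 and C2 are joined by a triple bond, and these two atoms are the two-atom part.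

Which new bonds close the ring? Walk round the product from O6: C4, C2, C8, C9, C5, and back to O6. Two bonds form, O6-C4 and C8-C2. The oxygen end of the chain meets the alkyne carbon C4, and the ketene carbon C8 meets the alkyne carbon C2. No bond breaks. The product's ring has six members, five carbons and one oxygen.

What becomes of the bonds between those ends? Written with localised bonds, the product shows a new pattern. C5-C9 rises to a double bond. O6-C5 drops to a single bond. C9-C8 drops to a single bond. C4-C2 is a triple bond in the alkyne and a double bond in the product. C8 carries O3 by a double bond as drawn at both ends of the path, and in the product this carbonyl group stands across the ring from O6.

What sits on the reacting atoms? C4 bears a methyl group, and C2 bears one hydrogen. C8 bears no hydrogen, only O3 and C9. O6 bears nothing beyond C5. C5, next to O6, carries the cyclobutyl group, a four-membered carbon ring joined through one of its carbons. C9 carries one hydrogen and stands between C5 and C8. In the product the methyl group and the cyclobutyl group stand on the two ring carbons on either side of O6.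

At B3LYP-D3(BJ)/def2-SVP in the gas phase: electronic energies, counted from the complex of the two partners; a bond's progress is the share made of its change in Wiberg bond order between the path's two ends. 18.5 kcal/mol is the barrier, -57.6 kcal/mol the reaction energy. The saddle point has O6-C4 at 2.32 Å (bond order 0.13) and C8-C2 at 2.01 Å (bond order 0.38). There the two forming bonds have come 23% of their way on the mean; in its class, 286 steps computed alike, the median is 24% and eight of ten lie between 15% and 27%: this step lies inside that span. Of these steps the half with a reaction energy of -58.4 kcal/mol or under has its saddle points at a median of 23%, the other half at 25%: in this class the bonds have come less far at the saddle points of the more downhill steps; this step is of the less downhill half. The 159 classes computed alike, cut in three by their median reaction energies: in the most downhill third (-108.0 kcal/mol to -34.6 kcal/mol) the classes' saddle points lie at a median of 26%, in the middle third at 39%, in the third at the uphill end (-9.5 kcal/mol to +38.3 kcal/mol) at 51%; this step's class, at -58.4 kcal/mol, is of the first third; for related steps textbooks know this direction, the more downhill the earlier the saddle point, as the Hammond postulate. In 0 of every 100 steps of this step's class the bond that stands in O6-C4's place is further along at the saddle point than the one in C8-C2's, in 66 the other way round; in 34 the two are level or no call can be made; in this step C8-C2 is the further along. A next step of this step's class has 9 points to allow for around the class's median: eight of ten or more of its steps keep within that; less far the more downhill that next step is.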